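Step to remember: `N[O:2][CH:4]1NO[C:8](=O)[O:5]1>>N[O:2][C:8](=O)ON[CH:4]=[O:5]`. C4 is a ring carbon with one hydrogen on it, and it also bears O2, the oxygen of an amino-oxy group, along with O5 and the ring nitrogen. C8 is the ring's carbonyl carbon; it is joined to C4 through O5, and it holds a carbonyl oxygen outside the ring and the other ring oxygen. A class means here the same pattern of bonds that form, break or change their order, between the same elements; its members are steps of two public data sets, computed anew.

The reactant is a five-membered ring, and going round it we meet C4, the ring nitrogen, the ring oxygen bonded to that nitrogen, C8 and O5. The ring nitrogen carries one hydrogen. O2 stands outside the ring, with C4 on one side of it and the amino nitrogen on the other. The molecule has two carbons, C4 and C8, and both react. Both structures are drawn with no formal charges. The amino nitrogen, the ring nitrogen, the other ring oxygen and the carbonyl oxygen on C8 are bystanders in the drawing: none of the changing bonds touches them, and the hydrogen stays on C4.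

Four bonds are in play. C8-O2 forms. C8-O5 breaks, and that opens the ring. C4-O2 breaks. C4-O5 rises to a double bond. At the saddle point, C4, O2, C8 and O5 form a ring of four atoms. The product is an open chain: C4 is now a formyl carbon, bearing its hydrogen, the nitrogen and a double bond to O5, and C8 now bears the amino-oxy group through O2.

Geometries from B3LYP-D3(BJ)/def2-SVP; on them electronic energies in the gas phase, barriers from the minimum at the reactant end of the path. Between M06-2X/def2-TZVP and ωB97M-V/def2-TZVP this step's barrier moves by -3.4 kcal/mol: from 60.0 kcal/mol to 56.6 kcal/mol. Over 112 steps of the class, computed alike, that change has a median of -3.6 kcal/mol; its middle eight tenths run from -5.0 kcal/mol to -2.8 kcal/mol: this step lies inside that span. A next step of this class computed alike: its barrier at M06-2X/def2-TZVP plus the class's median, give or take 1.4 kcal/mol, is what to expect at ωB97M-V/def2-TZVP: it held in eight of ten or more of these steps. This step's own sum, 56.4 kcal/mol, misses its barrier at ωB97M-V/def2-TZVP by 0.2 kcal/mol: within the allowance; without the median added the miss is 3.4 kcal/mol; this step is itself among the 112 steps counted.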